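Notes to self. In `COc1cccc([C:3]2=[CH:8][C:9](=O)[C@@H:1]2C)c1>>COc1cccc(/[C:3]([CH:8]=[C:9]=O)=[CH:1]\C)c1` the bond to break is C9-C1, and no two atoms that start apart get joined. The reactant is a ketone with a four-membered carbon ring that holds one double bond. Going round it: C3 is double-bonded to C8, C8 carries one hydrogen and is joined to the carbonyl carbon C9, C9 is joined to C1, and C1 is bonded to C3. C1 is a stereocentre with one hydrogen and a methyl group. That puts the hydrogen and the methyl group on one end of the breaking bond and the carbonyl oxygen on the other. C3 bears a phenyl ring with a methoxy group meta to C3, one atom away from that bond and next to both C8 and C1. C9-C1 breaks and the ring opens. C3-C1 rises to a double bond, C8-C3 drops to a single bond, and C9-C8 rises to a double bond. The product is an open-chain ketene, with C9 now bound to just C8 and the oxygen, and C1 now an alkene carbon and no longer a stereocentre.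

A card (the numbers of one class's reactions, counted together) of this reaction's class rests on 41 reactions that we have computed ourselves; each is, as drawn, an electrocyclic ring opening of a cyclobutenone to a vinylketene; they all start from a 4-methylcyclobutenone with a group at position 3; the card takes, of each reaction, the path that forms the new stereogenic double bond in the (Z) form. At ωB97M-V/def2-TZVP//B3LYP-D3(BJ)/def2-SVP in the gas phase, all energies are electronic; a barrier counts from the minimum at the reactant end of the path. On the card the middle eight tenths of the barriers run from 27.0 kcal/mol to 31.3 kcal/mol, around a median of 27.9 kcal/mol. As an estimate for a member left out, the median of the others has a mean absolute error of 1.0 kcal/mol; for 83% of the members it lies within two kcal/mol. For this reaction, left out of the count, the card says 27.9 kcal/mol. This reaction's calculated barrier is 28.2 kcal/mol. That lies inside the span of the card's middle eight tenths. The estimate came out 0.3 kcal/mol too low, a miss smaller than the card's mean error of 1.0 kcal/mol. At the saddle point, the card has C9-C1 between 2.08 Å and 2.12 Å in eight of ten reactions and estimates 2.09 Å; calculated: 2.10 Å.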